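Take `[CH:2]#[N+:8][NH-:5].CC(C)O[CH:1]=[CH2:3]>>CC(C)O[C@H:1]1[CH:2]=[N:8][NH:5][CH2:3]1` and ask yourself which bonds between the labelled atoms have to be made and which have to be broken. The step drawn here, read from left to right, is a 1,3-dipolar cycloaddition of a nitrile imine to an alkene.

What do you have on the left? The nitrile imine `[CH:2]#[N+:8][NH-:5]` is a chain of three heavy atoms: C2, N8 and N5. C2 carries one hydrogen and is joined to N8 by a triple bond. N8 carries the positive formal charge and no hydrogen. N5 carries the negative formal charge and one hydrogen, and a single bond joins it to N8. The alkene `CC(C)O[CH:1]=[CH2:3]` has two carbons at its double bond. C1 carries one hydrogen and the isopropoxy group, attached through its oxygen. C3 is a methylene end with two hydrogens.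

Which bonds are made? Two of them: C2-C1 forms, and N5-C3 forms. Look at the pairing this gives you. The carbon end of the chain meets the alkene carbon that bears the oxygen, and the nitrogen end of the chain meets the methylene end.

And what is broken? As drawn, no bond is lost entirely. C2-N8 drops to a double bond, and C1-C3 drops to a single bond.

What is new in the product `CC(C)O[C@H:1]1[CH:2]=[N:8][NH:5][CH2:3]1`? It holds a five-membered ring of C1, C2, N8, N5 and C3, and no formal charge remains. C2 bears its hydrogen and a double bond to N8, N5 bears its hydrogen, and C1 is a stereocentre with one hydrogen and the isopropoxy group.

In this class two molecules meet at the saddle point; level, geometries and harmonic frequencies: B3LYP-D3(BJ)/def2-SVP, gas phase; both barriers count from the separated molecules. Added here is the change in zero-point energy, the energy that a molecule's vibrations keep even at absolute zero. In electronic energy 9.4 kcal/mol, with zero-point energy 10.5 kcal/mol: this reaction's correction comes to +1.1 kcal/mol. 176 reactions counted for the class: a median correction of +1.4 kcal/mol, four in five between +0.8 kcal/mol and +1.6 kcal/mol. For a further reaction of the class: its electronic barrier plus 1.4 kcal/mol, margin 0.6 kcal/mol: enough in at least four of five counted reactions. Here: 9.4 kcal/mol plus 1.4 kcal/mol makes 10.8 kcal/mol, against 10.5 kcal/mol computed: 0.3 kcal/mol apart, inside the margin.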